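`C1COC([C@H:1]2[CH:8]=[CH:3][S:7]2)O1`

One group is exchanged, and it stands on C1. The one molecule, `C1=C[C@H](C2OCCO2)S1`, has a 1,3-dioxolan-2-yl group there; the other, `Fc1ccc([C@H]2C=CS2)cc1`, has a 4-fluorophenyl group. The rest is shared by both: a four-membered ring of three carbons and one sulfur, with one carbon-carbon double bond in it.

What does the step do to that ring? For the 1,3-dioxolan-2-yl member the step is `C1COC([C@H:1]2[CH:8]=[CH:3][S:7]2)O1>>C1COC(/[CH:1]=[CH:8]/[CH:3]=[S:7])O1`. S7-C1 breaks, and the ring opens to a chain. In the drawn product, C8-C1 rises to a double bond, S7-C3 rises to a double bond and C3-C8 drops to a single bond. The 4-fluorophenyl member opens in the same way as drawn. The exchanged group sits on an atom that loses a bond.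

Four questions stand open. How high is the barrier with each group? Is the breaking bond stretched to a different length at the two saddle points? How far along the path does each saddle point stand? Where does each step end?

The barrier comes first. The level is ωB97M-V/def2-TZVP//B3LYP-D3(BJ)/def2-SVP in the gas phase, the energies are given in electronic energy and a barrier is counted from the reactant at its lowest located minimum, unless something else is named. Going from the 4-fluorophenyl member to the 1,3-dioxolan-2-yl member raises the barrier in electronic energy above the reactant at its lowest located minimum at ωB97M-V/def2-TZVP//B3LYP-D3(BJ)/def2-SVP in the gas phase by 7.1 kcal/mol, from 21.6 kcal/mol to 28.7 kcal/mol.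

Now the saddle points, one member beside the other. The bond to ask about is the one on the carbon that bears the exchanged group, S7-C1. S7-C1 at the transition state of the 4-fluorophenyl member, 2.49 Å, and that bond at the transition state of the 1,3-dioxolan-2-yl member, 2.47 Å, are about the same.

Next comes the position of each saddle point on the path from ring to chain. The bond orders are of Wiberg's kind, in the IAO basis, at B3LYP-D3(BJ)/def2-SVP. On that footing, the transition state is central in both members.

Where each step ends is read from the open chains, `S=C/C=C/C1OCCO1` and `Fc1ccc(/C=C/C=S)cc1`, each with a terminal carbon-sulfur double bond and a carbon-carbon double bond that carries the exchanged group. The reaction energy in electronic energy between the reactant and the product, each at its lowest located minimum at ωB97M-V/def2-TZVP//B3LYP-D3(BJ)/def2-SVP in the gas phase for the 4-fluorophenyl member, -7.1 kcal/mol, is lower than that for the 1,3-dioxolan-2-yl member, -2.5 kcal/mol.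

Last, the barriers once more, this time at the level that supplied the geometries. The barrier in electronic energy above the reactant at its lowest located minimum at B3LYP-D3(BJ)/def2-SVP in the gas phase for the 1,3-dioxolan-2-yl member, 22.8 kcal/mol, is higher than that for the 4-fluorophenyl member, 14.0 kcal/mol.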